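`[H]/N=[C:2]1/C(C)[C:7](N)([CH2:1]C)[NH:9]1`

A: Start with the four-membered ring of the reactant. C2 carries an exocyclic imine group and is bonded to the ring nitrogen N9, which bears a hydrogen. C7 carries an amino group and an ethyl group, attached through its methylene carbon C1. The fourth ring atom, between C2 and C7, bears a methyl group.

B: Show me the step as drawn.

A: The step runs `[H]/N=[C:2]1/C(C)[C:7](N)([CH2:1]C)[NH:9]1>>[H]/N=[C:2](/C(C)/[C:7](N)=[N:9]/[H])[CH2:1]C`.

B: Which bonds change?

A: C1-C2 forms, C1-C7 breaks and C2-N9 breaks, and C7-N9 rises to a double bond. The ethyl group ends up on C2, and the ring is open.

B: What would a forecaster make of that from the structures alone?

A: The forecaster reasoned that C2-N9 would stretch first, since that should let the fragment around C7 relax. It expected C1 to begin its transfer only once the ring was largely open.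

B: How would the path look then?

A: The path should show two distinct stages, ring opening and then alkyl transfer. The transition state should sit roughly midway.

B: And the cost?

A: The forecaster argued that the migration of a simple alkyl group should be costly, and it expected bonds to carbon and nitrogen to break with no strong assistance.

B: Then to the calculation. On what terms do we read it?

A: What follows is electronic energy at B3LYP-D3(BJ)/def2-SVP in the gas phase wherever nothing else is named, with each barrier counted from the minimum at the reactant end of the path. By bond order is meant the Wiberg bond order in the IAO basis.

B: Where do C1-C2, C1-C7 and C2-N9 stand at the opening of the stretch?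

A: At 3% of the stretch of the path in which the bonds change the electronic energy at B3LYP-D3(BJ)/def2-SVP in the gas phase is 38.8 kcal/mol above the minimum at the reactant end of the path, with C1-C2 at 2.61 Å (bond order 0.00), C1-C7 at 1.86 Å (0.86), C2-N9 at 1.42 Å (1.07).

B: Where does the transition state lie?

A: The transition state lies at 52% of the stretch of the path in which the bonds change. C1-C7 is further along than C1-C2 at the transition state, and at the transition state, C2-N9 is less advanced than C1-C7.

B: How would you grade its position?

A: The blind forecast that the transition state would be central holds: judged by how far the bond changes have come at the transition state, 49% on average (under 40% early, over 60% late), the transition state is central; the per cent of the stretch says where it lies on the way, which is another measure.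

B: How high is the climb to it?

A: The climb comes out as a barrier in electronic energy above the minimum at the reactant end of the path at ωB97M-V/def2-TZVP//B3LYP-D3(BJ)/def2-SVP in the gas phase that comes to 93.0 kcal/mol, and beside it stands a barrier in electronic energy above the minimum at the reactant end of the path at B3LYP-D3(BJ)/def2-SVP in the gas phase that comes to 89.4 kcal/mol. The blind forecast of 45.0 kcal/mol for the barrier in electronic energy above the minimum at the reactant end of the path at B3LYP-D3(BJ)/def2-SVP in the gas phase came out 44.4 kcal/mol too low.

B: Do the bonds change together or one after the other?

A: The blind forecast that the path would run in two stages does not hold: along the path the bonds change in one stage. The forecast that C2-N9 would change before C1-C7 along the path does not hold: along the path C1-C7 changes before C2-N9.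

B: Where do C1-C7 and C2-N9 reach their midpoints?

A: C1-C7 reaches half of its change at 38% of the stretch of the path in which the bonds change, and C2-N9 reaches half of its change at 70% of that stretch.

B: And C1-C2 and C2-N9 at the close of the stretch?

A: At 100% of the stretch of the path in which the bonds change the electronic energy at B3LYP-D3(BJ)/def2-SVP in the gas phase is 25.9 kcal/mol above the minimum at the reactant end of the path, with C1-C2 at 1.60 Å (bond order 0.95), C1-C7 at 2.66 Å (0.00), C2-N9 at 2.08 Å (0.12). At 100% of that stretch the path is not yet at its end: the energy there lies 35.2 kcal/mol above the minimum at the product end of the path. The step has a reaction energy in electronic energy between the minima at the two ends of the path at B3LYP-D3(BJ)/def2-SVP in the gas phase that comes to -9.3 kcal/mol.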